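How far along its path does the saddle point of this step lie, and does the step go with the others of its class?

Begin at the reactant end of the path, before any bond has started to change, with the reaction as drawn: `CC(C)[C@@H]1[C@@H]([N+](=O)[O-])[C@H:9]2[CH:2]=[CH:7][C@@H:4]1[C:3](=O)[O:5]2>>O=[C:3]=[O:5].CC(C)[C@@H]1[C@@H]([N+](=O)[O-])[CH:9]=[CH:2][CH:7]=[CH:4]1`.

The step drawn here, read from left to right, is a retro-Diels-Alder loss of carbon dioxide from the bicyclic adduct of a 2-pyrone and an alkene.

Look at the reactant, `CC(C)[C@@H]1[C@@H]([N+](=O)[O-])[C@H:9]2[CH:2]=[CH:7][C@@H:4]1[C:3](=O)[O:5]2`, as one molecule built on two bridgehead carbons, C9 and C4, each carrying one hydrogen. Three bridges of two atoms each join these bridgeheads. One is the cyclic ester link: C4 is bonded to the carbonyl carbon C3, C3 is bonded to the ring oxygen O5, and O5 is bonded to C9. Another is the carbon-carbon double bond between C2 and C7, with C2 bonded to C9 and C7 bonded to C4; each of these two alkene carbons carries one hydrogen. The remaining bridge is a pair of saturated carbons, and these carry the substituents. The carbon bonded to C9 bears the nitro group, and the carbon bonded to C4 bears the isopropyl group. Each group therefore stands on a direct neighbour of a bridgehead, and the bridgeheads themselves carry hydrogen alone.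

Now read across the arrow. Two bonds break, C4-C3 and C9-O5, and no new bond between separate atoms appears. The atom C3 leaves with its carbonyl oxygen and with O5, and O5-C3 rises to a double bond. That fragment is carbon dioxide, `O=C=O`.

The other product, `CC(C)[C@H]1[CH:4]=[CH:7][CH:2]=[CH:9][C@@H]1[N+](=O)[O-]`, keeps the six-membered carbon ring of the reactant. In that ring, C4-C7 rises to a double bond, C2-C9 rises to a double bond, and C7-C2 drops to a single bond. The two carbon-carbon double bonds of the product are joined through C7-C2, and the two saturated carbons still carry the nitro and isopropyl groups on neighbouring ring positions.

At B3LYP-D3(BJ)/def2-SVP in the gas phase: electronic energies, counted from the minimum at the reactant end of the path; a bond's progress is the share made of its change in Wiberg bond order between the path's two ends.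

This step's barrier is 32.3 kcal/mol and its reaction energy -7.0 kcal/mol.

The saddle point has C4-C3 at 1.77 Å (bond order 0.61) and C9-O5 at 2.17 Å (bond order 0.28).

There the two breaking bonds have come 53% of their way on the mean; in its class, 246 steps computed alike, the median is 54% and eight of ten lie between 53% and 55%: this step lies at the lower edge of that span, within a point of its end.

Up to a reaction energy of -9.5 kcal/mol, their median, these steps make up the more downhill half, with saddle points at a median of 54%; the other half at 54%: within a point of each other: in this class the two halves do not part; this step is of the less downhill half.

Its class beside two others computed alike, in the order of their median reaction energies; each gives that median and the median of how far the bonds have come at the saddle points: a retro-Diels-Alder loss of carbon dioxide from the bicyclic adduct of a 2-pyrone and an alkyne, 372 steps: -53.4 kcal/mol, 39%; this step's class, 246 steps: -9.5 kcal/mol, 54%; a 1,5-shift of an acyl group between the two oxygens of an enol ester of a 1,3-dicarbonyl compound, 213 steps: +0.2 kcal/mol, 50%.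

In 0 of every 100 steps of this step's class the bond that stands in C4-C3's place is further along at the saddle point than the one in C9-O5's, in 100 the other way round; in 0 the two are level or no call can be made; in this step C9-O5 is the further along.

Eight of ten or more of the steps of this step's class keep within one point of its median; allow for as much on a next step of the class. On the same geometries the more reliable ωB97M-V/def2-TZVP gives this step a barrier of 39.3 kcal/mol.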